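Trust nothing that is off the drawing, and begin at the reactant end of the path, with the structure itself: `CC1(C(F)F)C[C:9](=[O+:2][O-:3])C1`. Read it atom by atom. A four-membered carbon ring holds two methylene groups and one carbon that carries both a methyl group and a difluoromethyl group. The remaining ring atom, opposite that substituted carbon, is C9. Outside the ring, C9 has a double bond to O2, and O2 has a single bond to O3. O2 bears a formal positive charge and O3 a formal negative charge, so the molecule as a whole is neutral. The drawing shows no bond between O3 and C9 at this end.

The other end of the path is `CC1(C(F)F)C[C:9]2(C1)[O:2][O:3]2`. Here C9, O2 and O3 are joined in a ring, and C9 is the spiro centre shared by this ring and the carbon ring. Neither oxygen bears a formal charge at this end.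

As drawn, from left to right, this step is a closure of a carbonyl oxide to a dioxirane.

Now count the changes on the drawing. One bond forms: C9-O3 closes. C9-O2 drops to a single bond. The bonds of the four-membered ring and of both groups on it stay as drawn.

A sceptic wants the terms of the count settled ahead of any number. Unless something else is named, barriers are counted from the minimum at the reactant end of the path and given in electronic energy, in the gas phase, at B3LYP-D3(BJ)/def2-SVP. The bond orders are of Wiberg's kind, in the IAO basis and the charges are IAO charges. The path has a single stage.

Where does the transition state lie? The transition state lies at 6% of the stretch of the path in which the bonds change.

And the new bond: how far apart do C9 and O3 stand at that place? Once 6% of the stretch of the path in which the bonds change lies behind, the electronic energy at B3LYP-D3(BJ)/def2-SVP in the gas phase has come to 19.8 kcal/mol above the minimum at the reactant end of the path; C9-O3 measures 1.97 Å (bond order 0.37).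

How high is the climb, then? The calculation gives a barrier of 19.8 kcal/mol in electronic energy above the minimum at the reactant end of the path at B3LYP-D3(BJ)/def2-SVP in the gas phase, and beside it stands a barrier of 16.9 kcal/mol in electronic energy above the minimum at the reactant end of the path at ωB97M-V/def2-TZVP//B3LYP-D3(BJ)/def2-SVP in the gas phase.

Does that transition state count as early or late, going by the bond change and by nothing else? Judged by how far the bond change has come at the transition state, 11% (under 40% early, over 60% late), the transition state is early; the per cent of the stretch says where it lies on the way, which is another measure.

At what point on the way is the new bond half changed? C9-O3 is half changed at 40% of the stretch of the path in which the bonds change.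

And where do C9 and O3 stand once the path has passed that mark? Once 47% of the stretch of the path in which the bonds change lies behind, the electronic energy at B3LYP-D3(BJ)/def2-SVP in the gas phase has come to 12.1 kcal/mol above the minimum at the reactant end of the path; C9-O3 measures 1.74 Å (bond order 0.67).

From the point at 47% of that stretch the energy has 34.3 kcal/mol yet to fall to the minimum at the product end of the path. Between its two ends, the step carries a -22.2 kcal/mol reaction energy in electronic energy between the minima at the two ends of the path at B3LYP-D3(BJ)/def2-SVP in the gas phase.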